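`Fc1cccc([C:6]#[N+:9][O-:5])c1.FC(F)(F)[C:8]#[CH:1]>>Fc1cccc(-[c:6]2[n:9][o:5][cH:1][c:8]2C(F)(F)F)c1`

`Fc1cccc([C:6]#[N+:9][O-:5])c1.C[C:8]#[CH:1]>>C[c:8]1[c:6](-c2cccc(F)c2)[n:9][o:5][cH:1]1`

The pair shown is made of two reactions of a single class: each time, from left to right as drawn, a 1,3-dipolar cycloaddition of a nitrile oxide to an alkyne.

One group is swapped, and it sits on the alkyne: the trifluoromethyl member carries a trifluoromethyl group on C8, the methyl member a methyl group on that same carbon. The left-hand side of each reaction holds two molecules. One is the nitrile oxide: an aryl ring bearing one fluorine is joined to C6, C6 is triple-bonded to N9, and N9 is bonded to O5, with a plus charge drawn on N9 and a minus charge on O5. The other is the alkyne, with the triple bond C8-C1 and a hydrogen on C1. The right-hand side of each reaction holds one molecule, a ring of five atoms running C6, N9, O5, C1, C8 and back to C6, with no formal charges drawn. It has two bonds that the left-hand side lacks: C6-C8 and O5-C1. No bond is gone. C6-N9 and C8-C1, triple bonds on the left-hand side, are ring bonds on the right-hand side. In both members and on both sides, the changed group is bonded directly to C8, an atom that takes up the new bond C6-C8. C1, which takes up the new bond O5-C1, is the next atom along from C8.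

Either member's reaction energy is a difference between the separate, relaxed molecules of the two sides: right-hand side less left-hand side; neither the kind of energy nor the level changes: each number is an electronic reaction energy at B3LYP-D3(BJ)/def2-SVP; which member has the lower, that is the more negative, reaction energy is said only for differences above 1.0 kcal/mol; reactants and products keep their gas-phase structures, and the solvent model is applied to these in a single-point calculation. The trifluoromethyl member's reaction energy in the gas phase amounts to -85.9 kcal/mol, the methyl member's to -78.4 kcal/mol; the difference comes to 7.5 kcal/mol, and the lower value belongs to the trifluoromethyl member. The trifluoromethyl member has a reaction energy of -84.0 kcal/mol in a conductor-like polarizable continuum model of acetonitrile, the methyl member one of -76.7 kcal/mol, so that the trifluoromethyl member lies 7.3 kcal/mol lower. Run the methyl member's reaction forwards and the trifluoromethyl member's backwards, on paper: the energy of that exchange is the methyl member's reaction energy less the trifluoromethyl member's. Putting the conductor-like model of acetonitrile in place of the gas phase shifts the trifluoromethyl member's reaction energy by +1.9 kcal/mol and the methyl member's by +1.7 kcal/mol; that takes the difference from +7.5 kcal/mol to +7.3 kcal/mol: a change of 0.2 kcal/mol. For this class the count runs over 245 pairs, which draw on 172 reactions: the median shift of a reaction energy is 2.1 kcal/mol in size, the median change of a difference 0.4 kcal/mol; eight in ten differences change by 0.9 kcal/mol or less; a lower member can be named in the gas phase in 156 pairs: in the conductor-like model of acetonitrile the same member is lower in 139, the other in none, and the call is too close in 17; this pair was itself counted for the class. On a further pair from this class, carry the difference in the gas phase over unchanged; eight times out of ten the difference in the conductor-like model of acetonitrile lies within 0.9 kcal/mol of that; of the 156 ranked pairs the ranking survives in 139; for a single reaction energy the median shift is 2.1 kcal/mol: at least twice a difference's 0.4 kcal/mol; the 0.9 kcal/mol reflects how the differences scatter, not how accurate the continuum model is. The rule, applied to this pair, misses by 0.2 kcal/mol, within the 0.9 kcal/mol allowed; the ranking is the same both times: the trifluoromethyl member lies lower in the gas phase and in the conductor-like model of acetonitrile.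

How often such an estimate holds was counted on some computed cases of the class; for further cases it may hold less often.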